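Question: for the addition of `[CH2-]/[N+](C)=C/C#N` to `CC#CCO`, follow the path from the reactant end to the product end and say where the transition state lies, how the two new bonds stand along the way, and how high the barrier is.

At the reactant end there are two separate molecules and every bond is as drawn. In `C/[N+:2]([CH2-:3])=[CH:9]\C#N` the nitrogen N2 carries a formal positive charge and a methyl group. On one side it is bonded to the methylene carbon C3, which carries the formal negative charge. On the other side it is doubly bonded to C9, the carbon that holds the cyano group. In `C[C:5]#[C:8]CO` the triple bond joins C5, which bears a methyl group, and C8, which bears the hydroxymethyl group. The product is `C[N:2]1[CH2:3][C:8](CO)=[C:5](C)[C@@H:9]1C#N`. Its ring has five members: N2, C3, C8, C5 and C9. Reading the two ends against each other gives the list of events. C9-C5 forms. C3-C8 forms. C5-C8, drawn triple in the alkyne, drops to a double bond in the ring, and N2-C9, drawn double, drops to a single bond. The cyano group stays on C9, the methyl group on C5 and the hydroxymethyl group on C8.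

Three things are open. Where on the path does the transition state come? How do the two new bonds stand relative to each other there? How high is the barrier?

Two conventions come in at this place. For the energies, the level is B3LYP-D3(BJ)/def2-SVP in the gas phase and the energies are given in electronic energy, unless something else is named; a barrier is counted from the complex of the two partners. For the bonds, by bond order is meant the Wiberg bond order in the IAO basis, by charge the IAO charge.

What to look at in the molecule is the pair of contacts between the two ends of the three-atom unit C3, N2, C9 and the two alkyne carbons. In the calculation, at 24% of the stretch of the path in which the bonds change the electronic energy at B3LYP-D3(BJ)/def2-SVP in the gas phase is 6.8 kcal/mol above the complex of the two partners, with C9-C5 at 2.61 Å (bond order 0.13), C3-C8 at 2.47 Å (0.16).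

Where does the top of the profile come? On the computed path the transition state comes at 33% of the stretch of the path in which the bonds change. As to its character, judged by how far the bond changes have come, the transition state is early. Which of the two new bonds has come further at that place? By the computed bond orders, at the transition state, C3-C8 and C9-C5 are about equally far along. Is there an intermediate between the two ring closures? According to the calculation, the path has a single stage.

Beyond the top, the same two contacts are the thing to watch, now with the energy on the product side of the summit. The optimised path shows that at 49% of the stretch of the path in which the bonds change the electronic energy at B3LYP-D3(BJ)/def2-SVP in the gas phase is 3.8 kcal/mol above the complex of the two partners, with C9-C5 at 2.30 Å (bond order 0.39), C3-C8 at 2.11 Å (0.49).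

The midpoints of the two bond changes can be given one by one. For the bond at the methylene end, C3-C8 reaches half of its change at 50% of the stretch of the path in which the bonds change. For the bond at the carbon with the cyano group, C9-C5 reaches half of its change at 56% of that stretch.

There remains the height of the climb. The path's own top corresponds to a barrier of 7.4 kcal/mol in electronic energy above the complex of the two partners at B3LYP-D3(BJ)/def2-SVP in the gas phase. On the same geometries the second method yields a barrier of 8.1 kcal/mol in electronic energy above the complex of the two partners at ωB97M-V/def2-TZVP//B3LYP-D3(BJ)/def2-SVP in the gas phase.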